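The bonds to be made and broken are read off the two sides of the step: `C[C:2](=[O:1])[C:8](c1ccco1)=[C:4]=[O:10].C1C[C:9](=[O:3])C1>>C[C:2]1=[C:8](c2ccco2)[C:4](=[O:10])[O:3][C:9]2(CCC2)[O:1]1`. The step drawn here, read from left to right, is a [4+2] cycloaddition of an alpha-oxoketene with a carbonyl compound to a 1,3-dioxin-4-one. Two bonds form, O1-C9 and C4-O3, and no pair of atoms bonded on the left is parted on the right. The left side holds two molecules. In `C[C:2](=[O:1])[C:8](c1ccco1)=[C:4]=[O:10]` a ketene unit runs from C8 through C4 to O10, and C8 also bears an acetyl group, whose carbonyl is C2 and O1. Its partner `C1C[C:9](=[O:3])C1` is cyclobutanone, with C9 and O3 as the carbonyl. The right side holds one molecule, `C[C:2]1=[C:8](c2ccco2)[C:4](=[O:10])[O:3][C:9]2(CCC2)[O:1]1`. The new bond O1-C9 joins the acetyl oxygen to the carbonyl carbon of cyclobutanone, and the new bond C4-O3 joins the central ketene carbon to the oxygen of that same carbonyl. O1-C2 drops to a single bond, and C9-O3 drops to a single bond. C8-C4 drops to a single bond as well. C2-C8 rises to a double bond, the one double bond inside the new ring. C2 bears a methyl group. C8 bears a furan ring, attached through the ring carbon next to the furan oxygen. The product contains a six-membered ring with two oxygen atoms in it, and a four-membered carbocycle shares one atom with that ring. C9 is that shared atom, bonded to O1 and O3 on the product side. The class is one in which two molecules become one; the two reaction energies told here are taken between the separate, relaxed molecules of the two sides, as the product side's energy less the reactant side's; energies, geometries and harmonic frequencies alike come from B3LYP-D3(BJ)/def2-SVP, gas phase; 298.15 K, every species an ideal gas at 1 atm. This step has an electronic reaction energy of -32.8 kcal/mol; in free energy it stands at -12.3 kcal/mol: a correction of +20.5 kcal/mol. By itself the entropy term is +16.9 kcal/mol: of two molecules' translation and rotation only one molecule's is left in the product; the rest of the correction, +3.6 kcal/mol, is zero-point energy and thermal enthalpy. Across all classes, over 22,021 computed steps in which two molecules become one (none larger than 28 non-hydrogen atoms), +18.1 kcal/mol is the median correction, and from +16.1 kcal/mol to +19.7 kcal/mol lie four in five; without a class to go by, the estimate is the electronic reaction energy plus 18.1 kcal/mol, give or take 2.0 kcal/mol. The margin is too narrow for some kinds of joining, though, whose correction is only about 15 kcal/mol. In this one class 473 steps are counted: median correction +19.7 kcal/mol, four fifths of them between +18.8 kcal/mol and +20.5 kcal/mol; the step told here stands at the upper end of that range. To estimate the reaction energy in free energy of a further step of this class, add 19.7 kcal/mol to its electronic reaction energy and allow 0.9 kcal/mol (how far that range reaches from its median); neither margin says how accurate a reaction energy is at this level: each measures the spread of the correction. Worked on this step, the rule by the count of molecules gives -14.7 kcal/mol; computed: -12.3 kcal/mol; 2.4 kcal/mol apart, outside the count's margin of 2.0 kcal/mol. The class's rule yields -32.8 kcal/mol plus 19.7 kcal/mol, that is -13.1 kcal/mol, and leaves 0.8 kcal/mol to the computed -12.3 kcal/mol: inside the class's margin of 0.9 kcal/mol; on this step the class's rule is the closer of the two.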